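`[H]/N=[CH:7]\[NH:8][N:1]=[C:4](N)N`

The bonds to be made and broken lie among the atoms N8, C4, C7 and N1 in the reaction `[H]/N=[CH:7]\[NH:8][N:1]=[C:4](N)N>>[H]/N=[CH:7]\[N:1]1[C:4](N)(N)[NH:8]1`. What changes in this step is this: two carbon-nitrogen bonds form, a carbon-nitrogen bond breaks and a carbon-nitrogen double bond becomes a single bond; the class of this step holds steps that start from one molecule, taken from a public data set and computed anew, that share one pattern of such changes with it. The class takes in which changing bonds share an atom and leaves out all else in a structure; in size the members go up to 10 non-hydrogen atoms.

The reactant is one open chain of five heavy atoms. At one end stands a nitrogen that carries a hydrogen and is doubly bonded to C7. C7 carries a hydrogen of its own and is singly bonded to N8. N8 carries a hydrogen as well and is singly bonded to N1, which carries no hydrogen and is doubly bonded to C4. C4 closes the chain and bears two amino groups. In the step, N8-C7 breaks and C7-N1 forms, which places the unit built on C7 on N1 in place of N8. N8-C4 forms as a new bond, and C4-N1 drops to a single bond. The product is new in its three-membered ring of N1, C4 and N8: C4 bears both amino groups inside that ring, N8 bears its hydrogen, and N1 bears the unit built on C7 as its one substituent.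

The two barriers told here count from the minimum at the reactant end of the path; in this class one molecule passes through the saddle point; all at B3LYP-D3(BJ)/def2-SVP in the gas phase, the geometries and harmonic frequencies too. No vibration is ever at rest; what all of them keep at absolute zero is the zero-point energy, and its change enters the barrier. With zero-point energy the barrier of this step reads 82.6 kcal/mol, in electronic energy 84.8 kcal/mol: they differ by the correction, -2.2 kcal/mol. Over 97 counted steps of the class: a median correction of -1.9 kcal/mol, -3.4 kcal/mol to -1.0 kcal/mol for four in five; this step's correction lies inside that range. For a further step of the class: its electronic barrier less 1.9 kcal/mol, margin 1.5 kcal/mol: enough in at least four of five counted steps. The rule's answer for this step is 82.9 kcal/mol, the calculated barrier 82.6 kcal/mol; they part by 0.3 kcal/mol: inside the margin.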